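In `C[C:6]1([NH:4][CH:7]=O)NC[CH2:2]1>>[H]/[N:4]=[C:6](/C)NC[CH2:2][CH:7]=O`, C6 carries a methyl group and the nitrogen N4, and N4 carries a formyl group whose carbon is C7. The bonds that change in this step: a carbon-carbon bond forms, a carbon-carbon bond breaks, a carbon-nitrogen bond breaks and a carbon-nitrogen single bond becomes a double bond; the members of its class, steps that start from one molecule, drawn from two public data sets and recomputed here, share this pattern. For the class it counts which bonds change and which of them share an atom, nothing else in the molecule; no member has more than 10 non-hydrogen atoms.

The reactant `C[C:6]1([NH:4][CH:7]=O)[CH2:2]CN1` is an azetidine, a saturated ring of four atoms: C6, the ring nitrogen with its hydrogen, a methylene carbon and the methylene carbon C2. C6 bears no hydrogen; its four neighbours are two nitrogens and two carbons. N4 is an amide nitrogen with one hydrogen, and C7 bears one hydrogen and a double bond to oxygen. As drawn, C2 and C7 share no bond and are linked through C6 and N4. In this one step, C2-C7 forms, C2-C6 breaks, C7-N4 breaks and C6-N4 rises to a double bond. At the saddle point, C2, C6, N4 and C7 form a ring of four atoms. The formyl carbon C7 exchanges its partner N4 for C2, and the azetidine ring opens. The product `[H]/[N:4]=[C:6](/C)NC[CH2:2][CH:7]=O` is an open chain with two new functions: C7 is an aldehyde carbon bonded to C2, and C6, now with three neighbours, is the central carbon of an amidine, double-bonded to N4 and single-bonded to the former ring nitrogen.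

Measured from the minimum at the reactant end of the path, the two barriers share one level, B3LYP-D3(BJ)/def2-SVP, which also gave geometries and harmonic frequencies; the gas counts as ideal, 1 atm, 298.15 K; in this class one molecule passes through the saddle point. A free energy of activation holds more than the electronic barrier: the changes in zero-point energy and thermal enthalpy, and the entropy change times minus the temperature. The electronic barrier of this step, 76.0 kcal/mol, becomes 74.8 kcal/mol in free energy: the correction amounts to -1.2 kcal/mol. The class is counted over 151 steps: their median correction is -3.0 kcal/mol, and four in five of them fall between -4.1 kcal/mol and -1.5 kcal/mol; the step told here lies over that range. An estimate for a further step of the class: its electronic barrier with 3.0 kcal/mol taken off, give or take 1.5 kcal/mol; at least four counted steps in five bear that out. Tried on this step: 76.0 kcal/mol with 3.0 kcal/mol taken off comes to 73.0 kcal/mol; the calculation gives 74.8 kcal/mol: 1.8 kcal/mol off, outside the margin.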